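`CO/[CH:2]=[CH:7]/[CH:8]=[CH:6]/C.C[CH:9]=[O:1]>>CO[C@H:2]1[CH:7]=[CH:8][C@@H:6](C)[O:1][C@H:9]1C`

`C/[CH:6]=[CH:8]/[CH:7]=[CH:2]/C=O.C[CH:9]=[O:1]>>C[C@@H:6]1[CH:8]=[CH:7][C@H:2](C=O)[C@H:9](C)[O:1]1`

As drawn, from left to right, either reaction is a hetero-Diels-Alder reaction of a diene with a heterodienophile.

The methoxy member and the formyl member share their heterodienophile, acetaldehyde, in which the carbonyl carbon C9 carries a methyl group and is doubly bonded to O1. They also share the four-carbon chain of the diene, with double bonds C2-C7 and C8-C6 joined by the single bond C7-C8, and a methyl group on the terminal carbon C6. In both reactions two new bonds form, C2-C9 and C6-O1, and no bond between two atoms breaks outright. C2-C7, C8-C6 and C9-O1 each drop to a single bond, while C7-C8 rises to a double bond.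

The one group that differs stands on C2: a methoxy group, attached through its oxygen, in the methoxy member, and a formyl group, attached through its carbon, in the formyl member. C2 is a reacting atom, the diene terminus that forms the new bond to C9, and the changed group sits directly on it. The carbonyl of the formyl group stays intact as drawn. Each product is a ring of six atoms, C2, C7, C8, C6, O1 and C9, with one ring oxygen, a ring double bond at C7-C8, methyl groups on C6 and C9, and the methoxy or formyl group on C2.

For either member a barrier is the height above the separated molecules; a gap is called only where it is larger than 1.0 kcal/mol; no structure is optimised anew for either level: the geometries are those of B3LYP-D3(BJ)/def2-SVP; the kind of energy and the medium stay the same throughout: electronic energy, in the gas phase.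

At B3LYP-D3(BJ)/def2-SVP the barrier is 21.7 kcal/mol for the methoxy member and 18.8 kcal/mol for the formyl member: the two lie 2.9 kcal/mol apart, and the formyl member has the lower barrier.

At B3LYP-D3(BJ)/def2-TZVP, the methoxy member has a barrier of 25.5 kcal/mol and the formyl member one of 23.6 kcal/mol: the two lie 1.9 kcal/mol apart, and the formyl member has the lower barrier.

Set against B3LYP-D3(BJ)/def2-SVP, B3LYP-D3(BJ)/def2-TZVP moves the methoxy member's barrier by +3.8 kcal/mol and the formyl member's by +4.8 kcal/mol: the gap (the formyl member's barrier less the methoxy member's) goes from -2.9 kcal/mol to -1.9 kcal/mol and so moves by 1.0 kcal/mol.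

Across 509 counted pairs of 516 reactions in this class, the sizes of the moves have these medians: 3.8 kcal/mol for a barrier, 0.3 kcal/mol for a gap; for eight of ten gaps the move is 0.9 kcal/mol or less; of the 357 pairs whose gap is called at B3LYP-D3(BJ)/def2-SVP, the order at B3LYP-D3(BJ)/def2-TZVP is the same in 334, the reverse in 1 and too close to call in 22; the count takes in this pair too.

When a further pair of the class is taken up, the gap at B3LYP-D3(BJ)/def2-SVP carries over to B3LYP-D3(BJ)/def2-TZVP as it is, within 0.9 kcal/mol in eight cases of ten; against a gap's 0.3 kcal/mol, a barrier's own median move is 3.8 kcal/mol: twice as much or more; the 0.9 kcal/mol comes from the spread of the gaps' moves and says nothing of the error of either level.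

This pair's gap moves by 1.0 kcal/mol, beyond the allowance of 0.9 kcal/mol; the pair's order holds: the formyl member has the lower barrier at B3LYP-D3(BJ)/def2-SVP and at B3LYP-D3(BJ)/def2-TZVP.

How often such an estimate holds was counted on some computed cases of the class; for further cases it may hold less often.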